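What happens, bond by bond, when these two partners react: `c1ccc([N-:4][N+:8]#[CH:5])cc1.CCC[C:1]#[N:2]>>CCC[c:1]1[n:4](-c2ccccc2)[n:8][cH:5][n:2]1`?

Start with the bonds that have to be made and broken. Two have to be made, C5-N2 and N4-C1, and neither stands on the left of the drawing. None has to be broken: no link between two atoms is drawn as cut.

Now read the left side atom by atom. In `c1ccc([N-:4][N+:8]#[CH:5])cc1` a phenyl ring sits on N4, which carries the formal negative charge. N4 is joined to N8, which carries the formal positive charge, and N8 is joined by a triple bond to C5, which bears one hydrogen. In `CCC[C:1]#[N:2]` a propyl chain sits on C1, and C1 is joined to N2 by a triple bond.

Then read the right side. In `CCC[c:1]1[n:4](-c2ccccc2)[n:8][cH:5][n:2]1` these atoms form one ring, running C1, N4, N8, C5, N2 and back to C1. So C5 takes N2 as a new partner, and N4 takes C1. N8 gets no new partner and stays between N4 and C5. Three links of the ring were there already: N8-N4, C5-N8 and N2-C1. The phenyl ring stays on N4 and the propyl chain stays on C1. The drawing on the right has no formal charge and no triple bond left in that ring.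

As drawn, from left to right, this step is a 1,3-dipolar cycloaddition of a nitrile imine to a cyano group.

The drawing tells you which atoms end up linked, and the path has to tell the rest. A word on the numbers to come: here the level is B3LYP-D3(BJ)/def2-SVP in the gas phase, energies are told in electronic energy and a barrier is measured from the complex of the two partners, save where something else is named. Likewise, charges are IAO charges and bond orders are Wiberg bond orders in the IAO basis.

Where does the transition state lie? 23% of the stretch of the path in which the bonds change lies before the transition state.

How high does it stand? The climb to it comes out as a 15.8 kcal/mol barrier at B3LYP-D3(BJ)/def2-SVP in the gas phase, in electronic energy, above the complex of the two partners. Beside that stands a 17.4 kcal/mol barrier at ωB97M-V/def2-TZVP//B3LYP-D3(BJ)/def2-SVP in the gas phase, in electronic energy, above the complex of the two partners.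

How far have the bond changes come there? Judged by how far the bond changes have come at the transition state, 18% on average (under 40% early, over 60% late), the transition state is early; the per cent of the stretch says where it lies on the way, which is another measure.

Now keep your eye on two pairs of atoms, C5 with N2 and N4 with C1. Once 26% of the stretch of the path in which the bonds change lies behind, the electronic energy at B3LYP-D3(BJ)/def2-SVP in the gas phase has come to 15.7 kcal/mol above the complex of the two partners; C5-N2 measures 2.00 Å (bond order 0.36), N4-C1 measures 2.41 Å (0.18).

Do the two new bonds change together, or one after the other? Along the path N4-C1 lags behind C5-N2. Each bond has its own mark on the way: C5-N2 has made half of its change by 39% of the stretch of the path in which the bonds change, and N4-C1 has made half of its change by 64% of that stretch.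

The path has a single stage.

Return now to the same two pairs, C5 with N2 and N4 with C1. Once 97% of the stretch of the path in which the bonds change lies behind, the electronic energy at B3LYP-D3(BJ)/def2-SVP in the gas phase has come to 47.5 kcal/mol below the complex of the two partners; C5-N2 measures 1.37 Å (bond order 1.26), N4-C1 measures 1.49 Å (1.14).

At 97% of that stretch the path is not yet at its end: the energy there lies 19.2 kcal/mol above the minimum at the product end of the path. The step as a whole comes out with a reaction energy of -66.7 kcal/mol at B3LYP-D3(BJ)/def2-SVP in the gas phase, in electronic energy, between the minima at the two ends of the path.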